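Start with the bonds to be made and broken, and read them off the drawing: `FC(F)(F)[C:7](=[CH2:8])[N-:6][N+:4]#[C:9]C1CC1>>FC(F)(F)[C:7]1=[N:6][N:4]=[C:9](C2CC2)[CH2:8]1`. C9-C8 forms, and it is the one new bond. C7-C8 drops to a single bond, and N6-C7 rises to a double bond. C9-N4, drawn triple on the left, stands double on the right. The trifluoromethyl group stays on C7 and the cyclopropyl group stays on C9. The product carries a five-membered ring. The step drawn here, read from left to right, is a 1,5-electrocyclisation of an N-vinyl nitrile imine.

What is open for you now? How high is the climb to the saddle point? And does that height stay put when you change the kind of energy, the level of theory or the medium?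

We need an energy at this point. Energies are given in electronic energy at ωB97M-V/def2-TZVP//B3LYP-D3(BJ)/def2-SVP in the gas phase and a barrier is counted from the reactant at its lowest located minimum, unless something else is named. For the step in front of you, the calculation gives a barrier that comes to 13.7 kcal/mol above the reactant at its lowest located minimum, in electronic energy at ωB97M-V/def2-TZVP//B3LYP-D3(BJ)/def2-SVP in the gas phase.

Is that the barrier? It is one barrier of several, so walk along the kinds of energy with me, starting from this bare electronic value. Zero-point energy is the vibrational energy that a molecule keeps in its ground state. Put that term in and you arrive at a barrier that comes to 12.8 kcal/mol above the reactant at its lowest located minimum, in electronic energy with zero-point energy at ωB97M-V/def2-TZVP//B3LYP-D3(BJ)/def2-SVP in the gas phase. What does enthalpy bring? The step now has a barrier that comes to 12.3 kcal/mol above the reactant at its lowest located minimum, in enthalpy at ωB97M-V/def2-TZVP//B3LYP-D3(BJ)/def2-SVP in the gas phase. And free energy? Your next value is a barrier that comes to 13.3 kcal/mol above the reactant at its lowest located minimum, in free energy (harmonic, 1 atm) at ωB97M-V/def2-TZVP//B3LYP-D3(BJ)/def2-SVP in the gas phase. What if the low modes get another treatment? You then arrive at a barrier that comes to 13.1 kcal/mol above the reactant at its lowest located minimum, in free energy (low modes after Grimme, 1 atm) at ωB97M-V/def2-TZVP//B3LYP-D3(BJ)/def2-SVP in the gas phase. Now change the standard state, once for each of those two treatments. The harmonic treatment carries a barrier that comes to 13.3 kcal/mol above the reactant at its lowest located minimum, in free energy (harmonic, 1 M) at ωB97M-V/def2-TZVP//B3LYP-D3(BJ)/def2-SVP in the gas phase. The treatment of the low modes carries a barrier that comes to 13.1 kcal/mol above the reactant at its lowest located minimum, in free energy (low modes after Grimme, 1 M) at ωB97M-V/def2-TZVP//B3LYP-D3(BJ)/def2-SVP in the gas phase.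

Now hold the structures still and change the method. What happens to the number? Level after level on the same structures (the saddle point and the minima on both sides, from B3LYP-D3(BJ)/def2-SVP), the barrier in electronic energy above the reactant at its lowest located minimum in the gas phase reads 18.5 kcal/mol at B3LYP-D3(BJ)/def2-SVP, 17.6 kcal/mol at PBE0-D3(BJ)/def2-SVP, 15.2 kcal/mol at PBE0-D3(BJ)/def2-TZVP and 13.7 kcal/mol at ωB97M-V/def2-TZVP. How does each value compare with the level of the geometries? Set against B3LYP-D3(BJ)/def2-SVP, PBE0-D3(BJ)/def2-SVP//B3LYP-D3(BJ)/def2-SVP moves the barrier, counted from the reactant at its lowest located minimum, by 0.9 kcal/mol: the two values count as about the same; both barriers are in electronic energy in the gas phase. Keep that functional and change the basis set, and the comparison becomes this: set against B3LYP-D3(BJ)/def2-SVP, PBE0-D3(BJ)/def2-TZVP//B3LYP-D3(BJ)/def2-SVP lowers the barrier, counted from the reactant at its lowest located minimum, by 3.3 kcal/mol; both barriers are in electronic energy in the gas phase.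

Last comes the medium. What happens when a continuum surrounds the molecules? Going from the gas phase to a conductor-like polarizable continuum model of acetonitrile at B3LYP-D3(BJ)/def2-SVP, in electronic energy, lowers the barrier, counted from the reactant at its lowest located minimum, by 2.3 kcal/mol. With the other model of that solvent, going from the gas phase to the SMD (solvation model based on density) continuum model of acetonitrile at B3LYP-D3(BJ)/def2-SVP, in electronic energy, lowers the barrier, counted from the reactant at its lowest located minimum, by 2.2 kcal/mol. Now take the second solvent. Going from the gas phase to a conductor-like polarizable continuum model of toluene at B3LYP-D3(BJ)/def2-SVP, in electronic energy, lowers the barrier, counted from the reactant at its lowest located minimum, by 1.2 kcal/mol. On its other model, going from the gas phase to the SMD (solvation model based on density) continuum model of toluene at B3LYP-D3(BJ)/def2-SVP, in electronic energy, moves the barrier, counted from the reactant at its lowest located minimum, by 0.5 kcal/mol: the two values count as about the same.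

Where does the step lead? The step has a reaction energy that comes to -36.0 kcal/mol between the minima at the two ends of the path, in electronic energy at B3LYP-D3(BJ)/def2-SVP in the gas phase. It also has a reaction energy that comes to -46.6 kcal/mol between the minima at the two ends of the path, in electronic energy at ωB97M-V/def2-TZVP//B3LYP-D3(BJ)/def2-SVP in the gas phase.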